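Which bonds have to be made and broken in `CC(=O)c1cccc([C:7]2=[CH:1][C:5](=[O:8])[C:6](=[O:9])[O:4]2)c1>>CC(=O)c1cccc([C:7]([CH:1]=[C:5]=[O:8])=[O:4])c1.[C-:6]#[O+:9]`?

As drawn, from left to right, this step is a loss of carbon monoxide from a furan-2,3-dione to an alpha-oxoketene.

Two bonds have to break, O4-C6 and C6-C5, and both end at C6. No pair of atoms that stands apart in the reactant becomes bonded; what is new on the product side lies between atoms that are already joined. The reactant is a five-membered ring of four carbons and one oxygen, running C7, C1, C5, C6, O4 and back to C7. C7 and C1 share the ring double bond. C5 and C6 are neighbouring carbonyl carbons, with O8 on C5 and O9 on C6. O4 is the ring oxygen, joined to C7 on one side and to C6 on the other. C1 carries one hydrogen. C7 carries a benzene ring, and on that benzene ring an acetyl group stands with one ring carbon between it and the point of attachment.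

With O4-C6 gone, O4 is bonded to C7 alone, and O4-C7 rises to a double bond. C1-C7 drops to a single bond, and C5-C1 rises to a double bond. One product is an open chain: C7 is now a ketone carbon bearing the benzene ring, joined to C1 with its hydrogen, and C5 has double bonds to C1 and to O8. The other product is carbon monoxide, made of C6 and O9: C6-O9, drawn double in the ring, is drawn triple here, with a formal negative charge on C6 and a formal positive charge on O9.

Electronic energies in the gas phase are used throughout; a reaction energy is the difference between the separate, relaxed molecules of the two sides; both levels are run on one set of geometries, from B3LYP-D3(BJ)/def2-SVP.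

At B3LYP-D3(BJ)/def2-SVP this step's reaction energy is 21.4 kcal/mol; at ωB97M-V/def2-TZVP it is 13.5 kcal/mol: a shift of -7.9 kcal/mol.

Among the 350 steps counted for this class, the shift has its median at -8.0 kcal/mol; -8.7 kcal/mol to -6.3 kcal/mol holds eight of ten; this step, one of those counted, lies inside that span.

On a further step of the class, take 8.0 kcal/mol off its reaction energy at B3LYP-D3(BJ)/def2-SVP to estimate the one at ωB97M-V/def2-TZVP, allowing 1.7 kcal/mol, as far as that span reaches from the median; that margin is on the change of level alone.

Applied to this step, the rule turns 21.4 kcal/mol into 13.4 kcal/mol (less 8.0 kcal/mol); at ωB97M-V/def2-TZVP the calculation gives 13.5 kcal/mol, a gap of 0.1 kcal/mol, inside the margin.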